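`CO[C:4](=[O:2])[N-:5][N+:8]#[C:6]C#N>>CO[c:4]1[o:2][c:6](C#N)[n:8][n:5]1`

`CO[C:4](=[O:2])[N-:5][N+:8]#[C:6]c1ccc(C(F)(F)F)cc1>>CO[c:4]1[o:2][c:6](-c2ccc(C(F)(F)F)cc2)[n:8][n:5]1`

The pair shown is made of two reactions of a single class: from left to right as drawn, a ring closure of an N-acyl nitrile imine to a 1,3,4-oxadiazole each time.

One thing separates the two drawings: the cyano member carries a cyano group on C6, and the 4-(trifluoromethyl)phenyl member carries a 4-(trifluoromethyl)phenyl group there. On the left-hand side of each reaction stands an open chain. C4 bears a methoxy group, a double bond to O2 and a single bond to N5. N5 carries the negative charge and is joined to N8, which carries the positive charge, and N8 is triply bonded to C6. On the right-hand side stands a neutral five-membered ring, a 1,3,4-oxadiazole. The one new bond is C6-O2, and it closes the ring; no link between two atoms is gone. C4-O2 drops to a single bond and N5-C4 rises to a double bond. C6-N8, triple on the left-hand side, is a double bond in the ring as drawn. Both formal charges are gone. The changed group sits directly on C6, an atom whose bonds change, on both sides of the arrow. In the cyano member, the carbon of the cyano group is the atom bonded to C6. In the 4-(trifluoromethyl)phenyl member, a benzene ring carbon is bonded to C6, and the trifluoromethyl group stands para to that carbon, further off.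

A reaction energy is, for both members, the difference between the reactant and the product, each at its lowest located minimum, left-hand side subtracted from right-hand side; lower means more negative or less positive, and a lower member is named only where the two differ by more than 1.0 kcal/mol; neither kind of energy has structures of its own: structures and harmonic frequencies are those of B3LYP-D3(BJ)/def2-SVP; the level B3LYP-D3(BJ)/def2-SVP and the gas phase are common to the four reaction energies; free energy is meant at 298.15 K, with each molecule as an ideal gas at 1 atm. For the reaction energy in electronic energy the calculation returns -16.0 kcal/mol for the cyano member and -24.8 kcal/mol for the 4-(trifluoromethyl)phenyl member; the 4-(trifluoromethyl)phenyl member's reaction energy is the lower of the two, by 8.8 kcal/mol. In free energy, -14.0 kcal/mol is computed as the reaction energy of the cyano member, -21.0 kcal/mol as that of the 4-(trifluoromethyl)phenyl member; the difference comes to 7.0 kcal/mol, and the lower value belongs to the 4-(trifluoromethyl)phenyl member. Subtracting the cyano member's reaction energy from the 4-(trifluoromethyl)phenyl member's gives the energy of a formal exchange: the 4-(trifluoromethyl)phenyl member's reaction forwards, the cyano member's backwards. The cyano member's reaction energy shifts by +2.0 kcal/mol between electronic energy and free energy; the 4-(trifluoromethyl)phenyl member's shifts by +3.8 kcal/mol: the difference goes from -8.8 kcal/mol to -7.0 kcal/mol, a change of 1.8 kcal/mol. For this class the count runs over 56 pairs, which draw on 53 reactions: the median sizes are 3.7 kcal/mol for the shift of a reaction energy and 0.3 kcal/mol for the change of a difference; in eight pairs out of ten the change stays at 0.7 kcal/mol or less; a lower member is named in electronic energy in 30 pairs; in free energy that member stays lower in 29, gives way in none, and the call is too close in 1; this pair was itself counted. On a further pair from this class, no correction is applied: the difference in electronic energy is taken over in free energy, and eight times out of ten that misses by 0.7 kcal/mol or less; the ranking is kept in 29 of 30 ranked pairs; for a single reaction energy the median shift is 3.7 kcal/mol, two times the difference's 0.3 kcal/mol or more; the counts compare one setting with the other and give no verdict on the harmonic treatment. This pair's own difference changes by 1.8 kcal/mol between the two settings, outside the rule's 0.7 kcal/mol; the ranking is the same both times: the 4-(trifluoromethyl)phenyl member lies lower in electronic energy and in free energy.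

How often such an estimate holds was counted on some computed cases of the class; for further cases it may hold less often.

B3LYP-D3(BJ)/def2-SVP puts the electronic reaction energies too high: on the same geometries ωB97M-V/def2-TZVP gives -29.2 kcal/mol for the cyano member and -34.9 kcal/mol for the 4-(trifluoromethyl)phenyl member.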